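`[Au+:4]<-1(<-[C:1](c2c3c4c(cccc4)[nH]c3cnc2[OH:5])#[C:2]1C)<-[P:3](C)(C)c1ccccc1`

The carboline frame with its pyrrole-type nitrogen-hydrogen unit, the methyl group on C2 and the link from Au4 to P3 stay in place on both sides of the step: `[Au+:4]<-1(<-[C:1](c2c3c4c(cccc4)[nH]c3cnc2[OH:5])#[C:2]1C)<-[P:3](C)(C)c1ccccc1>>[Au:4](<-[P:3](C)(c1ccccc1)C)[c:1]1c2c3c4ccccc4[nH]c3cnc2[oH+:5][c:2]1C`. Both energies and geometries were computed with OrbMol v2, a neural network potential. At the start, Au4 holds the alkyne C1 and C2 side-on. C1 sits on the pyridine ring of the carboline, C2 carries the methyl group, and the hydroxyl oxygen O5 sits on the neighbouring carbon of that pyridine ring. The ligands on Au4 at the start include dimethylphenylphosphine. What happens here is the closure of a five-membered ring by a neighbouring heteroatom on a gold-bound alkyne. In the drawing C2-O5 forms while Au4-C2 breaks. At the finish, a furan ring containing O5, C2 and C1 is fused to the pyridine ring, O5 keeps its hydrogen, and Au4 sits on C1. The whole bears one positive charge in all, and the counterion was left out.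

The drawing gives connections and leaves the shape of the path open. How far has the new bond come at the top, and when does gold let go of C2? C2-O5 goes from 1.86 Å at the top to 1.53 Å at the finish. At the outset Au4-C2 is 2.29 Å, at the top 2.86 Å, at the finish 3.01 Å. Does gold settle onto C1 along the way, and how does its position on the alkyne unit develop? Au4-C1 is 2.28 Å at the outset, 2.09 Å at the top and 2.07 Å at the finish. At the top the angle Au4-C1-C2 comes to 114°; it is 75° at the outset and 123° at the finish. What becomes of the alkyne link itself? C1-C2 is 1.29 Å at the top, against 1.22 Å at the outset and 1.33 Å at the finish. Does the phosphine keep its place across from C1 on gold? The angle P3-Au4-C1 is 178° at the top and 177° at the finish. Au4-P3 is 2.30 Å at the outset, 2.30 Å at the top and 2.31 Å at the finish.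

OrbMol v2 approximates ωB97M-V/def2-TZVPD, and a small network taught at this level on similar steps corrected the electronic energies. What does the passage from start to finish cost, and where does the finish lie against the start? The zero is the starting form, with gas-phase electronic energy. The path requires a climb of 21.4 kcal/mol to the saddle point. The barrier rests on a single starting conformer. The end lies 18.5 kcal/mol above the start. The furan-bearing form at the finish faces a barrier of 2.9 kcal/mol for the way back. One barrier of the step, forward or back, is near the method's error. The electronic energies hold no zero-point energy. Just this step of the cycle was computed.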